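The allyl member: `C=CC[N:1]=[N+:5]=[N-:7].Fc1ccccc1[C:6]#[CH:3]>>C=CC[n:1]1[n:5][n:7][cH:3][c:6]1-c1ccccc1F`

The methyl member: `C[N:1]=[N+:5]=[N-:7].Fc1ccccc1[C:6]#[CH:3]>>C[n:1]1[n:5][n:7][cH:3][c:6]1-c1ccccc1F`

The two reactions drawn here belong to one class: read from left to right, each is a 1,3-dipolar cycloaddition of an azide to an alkyne.

The single change between the two structures is the group on N1: the allyl member carries an allyl group there, a three-carbon chain joined through its methylene end and ending in a carbon-carbon double bond, and the methyl member carries a methyl group. Everything else in the two drawings is identical. Each azide is a chain of three nitrogen atoms, N1, N5 and N7, with a formal positive charge on the central N5 and a formal negative charge on the end atom N7. The partner in both members is the same terminal alkyne: C3 bears a hydrogen atom, and C6 bears a benzene ring with a fluorine atom on the ring carbon next to the one attached to C6. In both members two bonds form, N1-C6 and N7-C3, and no bond breaks. N1-N5 and N5-N7, double bonds in the azide as drawn, and C6-C3, a triple bond in the alkyne, end up as bonds of the new ring. That ring has five atoms: N1, N5, N7, C3 and C6. The varied group stands directly on N1, and N1 is one end of the new bond N1-C6. The carbon-carbon double bond of the allyl group lies outside the reacting atoms and is drawn unchanged in the product. Each product is a neutral triazole, with the allyl or methyl group on N1, the fluorophenyl ring on the neighbouring C6 and the hydrogen atom on C3.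

The zero of both barriers is the separated molecules; a gap is called only where it is larger than 1.0 kcal/mol; each structure is the one optimised at B3LYP-D3(BJ)/def2-SVP, whatever the level of its energy; the kind of energy and the medium stay the same throughout: electronic energy, in the gas phase. The barriers at B3LYP/def2-SVP are 21.7 kcal/mol for the allyl member and 19.4 kcal/mol for the methyl member; the gap is 2.3 kcal/mol, and the lower barrier is the methyl member's. At B3LYP-D3(BJ)/def2-SVP one finds a barrier of 12.6 kcal/mol for the allyl member and of 12.9 kcal/mol for the methyl member; at 0.3 kcal/mol apart the two are too close to call. With the change of level the allyl member's barrier moves by -9.1 kcal/mol and the methyl member's by -6.5 kcal/mol; the gap between the two, counted as the methyl member's barrier less the allyl member's, changes from -2.3 kcal/mol to +0.3 kcal/mol, by 2.6 kcal/mol. Taking the counted pairs of the class together, 510 pairs of 385 reactions, by size, the median move is 6.4 kcal/mol for a barrier and 0.6 kcal/mol for a gap, and eight gaps of ten move by 1.4 kcal/mol or less; counted over the 263 pairs whose gap is called at B3LYP/def2-SVP: the same order at B3LYP-D3(BJ)/def2-SVP in 197, the other order in 7, too close to call in 59; the count takes in this pair too. If a further pair of this class is in question, carry the gap over from B3LYP/def2-SVP to B3LYP-D3(BJ)/def2-SVP unchanged and allow 1.4 kcal/mol, which covers eight cases of ten; against a gap's 0.6 kcal/mol, a barrier's own median move is 6.4 kcal/mol: twice as much or more; how true either level is lies outside these numbers. The gap of this pair moves by 2.6 kcal/mol, which lies beyond the 1.4 kcal/mol that covers eight cases of ten; and the order that is called at B3LYP/def2-SVP cannot be called at B3LYP-D3(BJ)/def2-SVP.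

How often such an estimate holds was counted on some computed cases of the class; for further cases it may hold less often.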